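Notes on this step, starting with the groups at the reacting atoms. In `[CH:5]#[N+:2][CH2-:7]`, C5 carries one hydrogen at the triple-bonded end, N2 stands in the middle with a formal plus charge, and C7 is a methylene end with a formal minus charge. In `CC(=O)OCC[C:4]#[CH:3]`, the triple bond is terminal: C3 carries one hydrogen, and C4 carries a two-carbon chain whose second carbon is bonded to the oxygen of an acetate ester. Written out, the step is `[CH:5]#[N+:2][CH2-:7].CC(=O)OCC[C:4]#[CH:3]>>CC(=O)OCC[C:4]1=[CH:3][CH2:7][N:2]=[CH:5]1`. The step drawn here, read from left to right, is a 1,3-dipolar cycloaddition of a nitrile ylide to an alkyne. The product side has one molecule, `CC(=O)OCC[C:4]1=[CH:3][CH2:7][N:2]=[CH:5]1`, with a five-membered ring of C4, C3, C7, N2 and C5. Two bonds are new, and none breaks as drawn. C5-C4 joins a carbon with one hydrogen to the carbon with the side chain. C7-C3 joins the methylene carbon to the alkyne carbon with one hydrogen. C4-C3 is drawn triple on the left and double in the ring. The triple bond of the ylide is also a double bond in the ring. N2 and C7 carry no formal charge in the product.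

By reaction energy is meant the difference between the separate, relaxed molecules of the two sides; both levels are run on one set of geometries, from B3LYP-D3(BJ)/def2-SVP; the comparison is of electronic energies in the gas phase. This step's reaction energy reads -85.5 kcal/mol at B3LYP/def2-SVP and -92.6 kcal/mol at B3LYP-D3(BJ)/def2-SVP: the reaction energy shifts by -7.1 kcal/mol. For this class (296 counted steps), the shift has its median at -7.3 kcal/mol; -9.4 kcal/mol to -5.8 kcal/mol holds eight of ten; this step, one of those counted, lies inside that span. On a further step of the class, the reaction energy at B3LYP-D3(BJ)/def2-SVP is estimated as the one at B3LYP/def2-SVP less 7.3 kcal/mol, allowing 2.1 kcal/mol, that span's farthest reach from its median; that margin is on the change of level alone. On this step: -85.5 kcal/mol less 7.3 kcal/mol gives -92.8 kcal/mol, where B3LYP-D3(BJ)/def2-SVP gives -92.6 kcal/mol, a gap of 0.2 kcal/mol, inside the margin.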